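The question is which bonds change in `C/[N:1]=[CH:3]/[O:6][C:7](=O)c1cccc(F)c1>>C[N:1]([CH:3]=[O:6])[C:7](=O)c1cccc(F)c1`, what sits at the reacting atoms, and how the computed barrier of this step stands within its class. The step drawn here, read from left to right, is a Mumm rearrangement. N1-C7 has to form and O6-C7 has to break: C7 passes from O6 to N1. In the reactant, N1, C3, O6 and C7 make up an open chain with N1 and C7 at its two ends. N1 carries a methyl group and is double-bonded to C3. C3 carries one hydrogen and is singly bonded to O6. C7 is a carbonyl carbon, and its remaining substituent is a benzene ring with a fluorine meta to the point of attachment. In the product, N1 holds three single bonds, to the methyl carbon, to C3 and to C7. C3-N1 drops to a single bond, and C3-O6 rises to a double bond. The product is an imide, with a formyl group and the fluorobenzoyl group on N1. Each barrier stands above the reactant at its lowest located minimum; barriers are told in electronic energy, at B3LYP-D3(BJ)/def2-SVP; no structure was relaxed in a solvent model: each such model acts on the gas-phase geometries as they are. This step's barrier is 21.8 kcal/mol in a conductor-like polarizable continuum model of acetonitrile and 21.3 kcal/mol in the SMD (solvation model based on density) continuum model of acetonitrile; the shift with the change of model is -0.5 kcal/mol. Across the 155 steps counted in this class, the median of the shifts is -0.5 kcal/mol, and -0.8 kcal/mol to -0.3 kcal/mol is the span of eight in ten; this step, itself counted, lies within that span. Where a further step of this class comes in, to get the barrier in the SMD model of acetonitrile, take 0.5 kcal/mol off the one in the conductor-like model of acetonitrile; the margin on that is 0.3 kcal/mol, the farthest that the span runs from its median; such a margin leaves each model's own error aside; more than half of the median shift is margin here (0.3 kcal/mol of 0.5 kcal/mol): the direction carries to a further step, the size much less so. Put to this step, the rule gives 21.8 kcal/mol less 0.5 kcal/mol, or 21.3 kcal/mol: to the tenth the barrier computed in the SMD model of acetonitrile; with nothing taken off the gap would be 0.5 kcal/mol.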